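`C/[N+:1]([CH2-:3])=[CH:7]/C#N.C/[CH:5]=[CH:6]/[N+](=O)[O-]`

C7-C6 and C3-C5 are the two bonds to be made in `C/[N+:1]([CH2-:3])=[CH:7]/C#N.C/[CH:5]=[CH:6]/[N+](=O)[O-]>>C[N:1]1[CH2:3][C@@H:5](C)[C@H:6]([N+](=O)[O-])[C@@H:7]1C#N`, and the drawing has no bond that breaks.

The step drawn here, read from left to right, is a 1,3-dipolar cycloaddition of an azomethine ylide to an alkene.

What is the ylide? In `[CH2-:3]/[N+:1](C)=[CH:7]\C#N`, a chain of three atoms runs C3, N1, C7. N1 carries the positive formal charge, a methyl group and a double bond to C7. C3 is a methylene end with the negative formal charge. C7 bears one hydrogen and the cyano group.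

What is the alkene? In `C/[CH:5]=[CH:6]/[N+](=O)[O-]`, a double bond joins C5 and C6. C5 bears a methyl group and C6 the nitro group, and each has one hydrogen.

What is the product? The molecule `C[C@@H]1CN(C)[C@@H](C#N)[C@H]1[N+](=O)[O-]` is a saturated five-membered ring with one nitrogen in it.

What has changed at the reacting atoms? C6-C5 drops to a single bond. The carbon-nitrogen double bond of the ylide is a single bond on the product side. N1 is a neutral amine nitrogen there, and C3 has no formal charge. C5, C6 and C7 are stereocentres in the product.

By reaction energy is meant the difference between the separate, relaxed molecules of the two sides; both levels are run on one set of geometries, from B3LYP-D3(BJ)/def2-SVP; the comparison is of electronic energies in the gas phase. The reaction energy of this step is -45.5 kcal/mol at B3LYP/def2-SVP, -54.4 kcal/mol at B3LYP-D3(BJ)/def2-SVP; the shift is -8.9 kcal/mol. In this class, with 449 steps counted, the shift has its median at -8.0 kcal/mol; -9.3 kcal/mol to -6.5 kcal/mol holds eight of ten; this step is among those counted and lies inside that span. For a further step of this class, the class's rule gives its reaction energy at B3LYP-D3(BJ)/def2-SVP as the one at B3LYP/def2-SVP less 8.0 kcal/mol, with a margin of 1.5 kcal/mol (how far the span above reaches from its median); such a margin covers the move from one level to the other and says nothing of the error left at the second. Worked on this step, -45.5 kcal/mol less 8.0 kcal/mol makes -53.5 kcal/mol; at B3LYP-D3(BJ)/def2-SVP the calculation gives -54.4 kcal/mol; the difference, 0.9 kcal/mol, is inside the margin.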